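In this step, which atoms give up hydrogen, which take it up, and what should I allow for in its barrier?

Start with the groups on the reacting atoms, read straight from the drawn reaction, `[CH3:4][OH:9].CC(C)OC[CH:8]=[O:1]>>[CH2:4]=[O:9].CC(C)OC[CH2:8][OH:1]`. The step drawn here, read from left to right, is an uncatalysed transfer of two hydrogens from an alcohol to a carbonyl group.

The alcohol is methanol, `[CH3:4][OH:9]`. Its carbon, C4, carries three hydrogens, one of them named H4, and its oxygen, O9, carries H9. The carbonyl partner is the aldehyde `CC(C)OC[CH:8]=[O:1]`. Its carbonyl carbon, C8, is double-bonded to O1 and also bears one hydrogen and a methylene group. That methylene carbon is bonded to an ether oxygen, and the ether oxygen carries an isopropyl group. These last three pieces of the molecule carry no labels, and neither molecule has a formal charge.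

Now take the bonds to hydrogen, four in all. On the methanol side, H4-C4 breaks and O9-H9 breaks. On the aldehyde side, H4-C8 forms and H9-O1 forms. H4 is bound to carbon on the left and to carbon on the right, and H9 is bound to oxygen on both sides. Between the heavier atoms, C4-O9 rises to a double bond and C8-O1 drops to a single bond. The skeleton of each molecule stays as drawn: no bond between two heavy atoms forms or breaks.

On the right stands formaldehyde, `[CH2:4]=[O:9]`, in which C4 now bears two hydrogens and a double bond to O9. Beside it stands the alcohol `CC(C)OC[CH2:8][OH:1]`, in which C8 now bears the former H4 and O1 is a hydroxyl oxygen carrying the former H9.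

Counted from the separated molecules: electronic energies, gas phase, geometries from B3LYP-D3(BJ)/def2-SVP throughout. This step's barrier is 19.5 kcal/mol at B3LYP-D3(BJ)/def2-SVP and 24.6 kcal/mol at B3LYP-D3(BJ)/def2-TZVP: it moves by +5.1 kcal/mol. Of its class 38 steps are computed alike: for them that move has a median of +5.4 kcal/mol, and eight of ten lie between +4.4 kcal/mol and +6.1 kcal/mol: this step lies inside that span. Add the class's median to a barrier at B3LYP-D3(BJ)/def2-SVP: in eight of ten or more of these steps the sum lay within 1.0 kcal/mol of the barrier at B3LYP-D3(BJ)/def2-TZVP; on a next step of the class allow for as much. Held against this step: the sum, 24.9 kcal/mol, lies 0.3 kcal/mol from the barrier at B3LYP-D3(BJ)/def2-TZVP, 24.6 kcal/mol: inside the allowance.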